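The reacting atoms and their neighbours can be read off the reaction as drawn, `Fc1ccccc1[C:9]#[N+:1][O-:5].COC(=O)[C:6]#[C:7]C(F)(F)F>>COC(=O)[c:6]1[c:9](-c2ccccc2F)[n:1][o:5][c:7]1C(F)(F)F`: C9 carries an ortho-fluorophenyl ring, N1 stands between C9 and O5, C6 carries a methyl ester group and C7 carries a trifluoromethyl group. As drawn, from left to right, this step is a 1,3-dipolar cycloaddition of a nitrile oxide to an alkyne. The left side has two molecules. One is the nitrile oxide derived from ortho-fluorobenzonitrile, with a triple bond C9-N1, a single bond N1-O5, a formal positive charge on N1 and a formal negative charge on O5. The other is an alkyne in which C6 and C7 share a triple bond; neither of these carbons bears a hydrogen. The right side has one molecule, an isoxazole with a ring of five atoms and no formal charges. Two bonds are new on the product side. C9-C6 forms between the nitrile oxide carbon and the alkyne carbon bearing the ester group, and O5-C7 forms between the nitrile oxide oxygen and the alkyne carbon bearing the trifluoromethyl group. No bond is gone from the drawing: C9-N1 and C6-C7, triple bonds on the left, are double bonds in the Kekulé drawing of the ring. In the product, the aryl ring on C9 and the ester group on C6 stand on neighbouring ring atoms, and the trifluoromethyl group on C7 stands next to the ring oxygen O5. One set of geometries, optimised at B3LYP-D3(BJ)/def2-SVP, serves both levels; reaction energies are differences between the separate, relaxed molecules of the two sides; the energies are electronic, in the gas phase. For this step the calculation gives a reaction energy of -84.5 kcal/mol at B3LYP-D3(BJ)/def2-SVP and of -89.0 kcal/mol at ωB97M-V/def2-TZVP, a shift of -4.5 kcal/mol. In this class, with 231 steps counted, the shift has a median of -3.5 kcal/mol, eight of ten from -4.5 kcal/mol to -2.6 kcal/mol; this step is among those counted and lies at the lower end of that span. As to a further step of the class, take 3.5 kcal/mol off the value at B3LYP-D3(BJ)/def2-SVP, and the result estimates its reaction energy at ωB97M-V/def2-TZVP, usually to within 1.0 kcal/mol, as far as that span reaches from the median; such a margin covers the move from one level to the other and says nothing of the error left at the second. This step by the rule: -84.5 kcal/mol less 3.5 kcal/mol comes to -88.0 kcal/mol; the calculation at ωB97M-V/def2-TZVP has -89.0 kcal/mol; 1.0 kcal/mol apart, inside the margin.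

How often such an estimate holds was counted on some computed cases of the class; for further cases it may hold less often.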